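Start with the groups you can read off the reaction as drawn, `CN(C)C(=O)[C:4]1=[C:8](C)[N:10](C)[C:2](=[O:3])[C:9]1=[O:7]>>CN(C)C(=O)[C:4](/[C:8](C)=[N:10]/C)=[C:9]=[O:7].[C-:2]#[O+:3]`: a dimethylamide group sits on C4, a methyl group on C8, a methyl group on N10, and a carbonyl oxygen on each of C2 and C9. The step drawn here, read from left to right, is a loss of carbon monoxide from a pyrrole-2,3-dione to an imidoylketene. What does the reactant look like? It is a ring of five atoms, running C4, C8, N10, C2, C9 and closing back onto C4. C4-C8 is its carbon-carbon double bond. C2 stands between N10 and C9, so it is the carbonyl carbon of a ring amide, and C9 is a ketone carbon between C2 and C4. The two carbonyl groups are direct neighbours, joined by C2-C9. And the small product? It is carbon monoxide, made of C2 and O3. Which bonds break? Two, and both at C2: N10-C2 and C2-C9. With both gone, C2 holds O3 alone, and C2-O3 rises to a triple bond. The ring is now open. And the atoms that stay? N10-C8 rises to a double bond, C4-C8 drops to a single bond, and C9-C4 rises to a double bond. What is new in the open-chain product? You have an imine unit at C8 and N10, each bearing its methyl group, and a ketene unit running from C4 through C9 to O7, with the dimethylamide group on C4. Electronic energies in the gas phase, barriers from the reactant at its lowest located minimum; both levels on geometries from B3LYP-D3(BJ)/def2-SVP. 49.9 kcal/mol at B3LYP-D3(BJ)/def2-SVP, 44.4 kcal/mol at B3LYP-D3(BJ)/def2-TZVP: this step's barrier moves by -5.5 kcal/mol between the two. Its class, 176 steps computed alike, has a median of -5.0 kcal/mol for that change, with eight of ten from -5.6 kcal/mol to -4.4 kcal/mol: this step lies inside that span. For a next step of this class computed alike: add the class's median to the barrier at B3LYP-D3(BJ)/def2-SVP and allow for 0.6 kcal/mol: in eight of ten or more of these steps the sum lay that near the barrier at B3LYP-D3(BJ)/def2-TZVP. For this step the sum is 44.9 kcal/mol and the barrier at B3LYP-D3(BJ)/def2-TZVP 44.4 kcal/mol: 0.5 kcal/mol apart, within the allowance; with nothing added the two barriers lie 5.5 kcal/mol apart; this step is one of the 176 steps counted.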